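`CC(C)(C)C[CH2:5][OH:9]`

Let us put the molecule on the board and read it slowly. C5 is the carbon that bears the hydroxyl group: O9 sits directly on it, and H5a and H5b are its two hydrogens. The fourth neighbour of C5 is a methylene carbon, and next to that methylene stands the tert-butyl group. The reaction we want to think through is `CC(C)(C)C[CH2:5][OH:9]>>[H]/[O+:9]=[C-:5]/CC(C)(C)C.[H][H]`.

Let us see what the arrow asks for. H5a-H5b forms. C5-H5a breaks and C5-H5b breaks, so both hydrogens leave the same carbon. C5-O9 rises to a double bond in the drawing, with a formal plus charge on O9 and a formal minus charge on C5. O9 keeps its own hydrogen, and C5 keeps the methylene carbon. On the left of the arrow C5 has four neighbours; on the right it has two. Two bonds break, one forms, and one molecule becomes two.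

We have a forecast made from the structures alone. The forecaster reasoned that two strong bonds to one carbon had to be given up for one new bond and a high-energy carbene. It expected the hydroxyl oxygen to help by pushing a lone pair into the empty orbital of the forming carbene. The forecaster argued that the barrier should come to about one carbon-hydrogen bond strength minus what the forming bond and the oxygen would pay back. It pictured a strongly asynchronous extrusion in which one hydrogen would leave C5 and swing toward the other. It expected C5-H5b to be stretched before H5a-H5b had any real strength. The forecaster thought that the hydrogen-hydrogen bond would close only as the system passed the saddle, so the transition state should lie late and look like the carbene with dihydrogen loosely attached. It concluded that one saddle with no intermediate would mean a path in a single stage. We write all this on the left of the board and leave the right side empty for now.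

Now to the calculation, walking the path from the reactant end. Two conventions go on the board first. Energies are given in electronic energy at B3LYP-D3(BJ)/def2-SVP in the gas phase, unless something else is named, and a barrier is counted from the minimum at the reactant end of the path. The bond orders are of Wiberg's kind, in the IAO basis and the charges are IAO charges.

Our first stop is an early one: we look at the separation of H5a and H5b and at the links of each to C5. At 1% of the stretch of the path in which the bonds change the electronic energy at B3LYP-D3(BJ)/def2-SVP in the gas phase is 53.8 kcal/mol above the minimum at the reactant end of the path, with H5a-H5b at 1.45 Å (bond order 0.02), C5-H5a at 1.10 Å (0.92), C5-H5b at 1.51 Å (0.84).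

Next we look at the top of the climb. Three of the four named atoms, C5, H5a and H5b, form a ring at the transition state, and C5-O9 lies outside it. Where does that saddle stand? The transition state lies at 43% of the stretch of the path in which the bonds change. What do the same three bonds look like there? At 43% of the stretch of the path in which the bonds change the electronic energy at B3LYP-D3(BJ)/def2-SVP in the gas phase is 85.8 kcal/mol above the minimum at the reactant end of the path, with H5a-H5b at 0.96 Å (bond order 0.40), C5-H5a at 1.28 Å (0.56), C5-H5b at 1.90 Å (0.47). On the place of the saddle, the blind forecast that the transition state would be late does not hold: judged by how far the bond changes have come, the transition state is central.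

And how high is it? The climb comes out as a barrier in electronic energy above the minimum at the reactant end of the path at B3LYP-D3(BJ)/def2-SVP in the gas phase that comes to 85.8 kcal/mol. Beside it we write a barrier in electronic energy above the minimum at the reactant end of the path at ωB97M-V/def2-TZVP//B3LYP-D3(BJ)/def2-SVP in the gas phase that comes to 90.3 kcal/mol. The blind forecast of 85.0 kcal/mol for the barrier in electronic energy above the minimum at the reactant end of the path at B3LYP-D3(BJ)/def2-SVP in the gas phase lies 0.8 kcal/mol under the calculated value and counts as a hit.

Do the bonds change together or one after the other? We take them by label: H5a-H5b is half changed at 47% of the stretch of the path in which the bonds change, C5-H5a is half changed at 48% of that stretch, and C5-H5b is half changed at 41% of that stretch. On the sequence, the blind forecast that C5-H5b would change before H5a-H5b along the path has the numbers leaning its way: they put C5-H5b ahead, though not by enough on every measure for a firm call. The forecast that the path would run in one stage holds: along the path the bonds change in one stage.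

We turn to the far side of the saddle and read the same three bonds once more. At 97% of the stretch of the path in which the bonds change the electronic energy at B3LYP-D3(BJ)/def2-SVP in the gas phase is 76.7 kcal/mol above the minimum at the reactant end of the path, with H5a-H5b at 0.77 Å (bond order 0.90), C5-H5a at 1.94 Å (0.09), C5-H5b at 2.57 Å (0.08). At 97% of that stretch the path is not yet at its end: the energy there lies 5.2 kcal/mol above the minimum at the product end of the path. For the whole step we write a reaction energy in electronic energy between the minima at the two ends of the path at B3LYP-D3(BJ)/def2-SVP in the gas phase that comes to 71.5 kcal/mol.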